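`COCc1ccc[c:4]([O:5][C:6](C)=[S:3])c1`

The ring carbon C4 carries O5, and O5 is joined to C6, which bears a methyl group and a double bond to S3. A methoxymethyl group stands on the ring meta to C4, and the two ring atoms next to C4 carry hydrogen. The step as drawn is `COCc1ccc[c:4]([O:5][C:6](C)=[S:3])c1>>COCc1ccc[c:4]([S:3][C:6](C)=[O:5])c1`.

The step drawn here, read from left to right, is a 1,3 shift of an aryl group from oxygen to sulfur in O-aryl thiono compounds.

Which bonds have to change? C4-S3 forms and C4-O5 breaks. In the drawing, O5-C6 rises to a double bond and C6-S3 drops to a single bond. Does an intermediate lie between the two drawn structures, or does a single saddle point connect them? The path runs in one stage.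

The calculation locates that saddle point, with a single imaginary frequency of 569i cm-1. How long are the two reacting bonds there? The optimised structure has 2.30 Å for C4-S3 and 1.87 Å for C4-O5 at the transition state. The ends of the path offer the reference lengths, C4-O5 at 1.39 Å at the reactant end of the path and C4-S3 at 1.78 Å at the product end of the path.

Lengths of two different bonds are hard to set against each other, so the next question concerns bond order. By bond order is meant the Wiberg bond order in the IAO basis, by charge the IAO charge, at B3LYP-D3(BJ)/def2-SVP. The saddle point shows a bond order of 0.53 for C4-S3 at the transition state and a bond order of 0.43 for C4-O5. Which of the two has come further? C4-S3 has made 52% of its change in bond order, and C4-O5 has made 55% of its change in bond order. In the calculation, at the transition state, C4-O5 and C4-S3 are about equally far along.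

What about the two bonds inside the oxygen-carbon-sulfur unit? Here the transition state has a bond order of 1.49 for O5-C6 at the transition state and a bond order of 1.38 for C6-S3.

Where does this structure lie between reactant and product? The saddle point is central, and on average the two forming and breaking bonds stand at 53% of their change in bond order at the transition state.

Which way does charge shift on the two atoms that trade places on the ring? The oxygen carries a charge of -0.28 e on O5 at the reactant end of the path and a charge of -0.35 e on O5 at the transition state. The sulfur carries a charge of -0.14 e on S3 at the reactant end of the path and a charge of -0.05 e on S3 at the transition state.

How high is the climb to this saddle point, and where does the step end? Unless something else is named, barriers are counted from the minimum at the reactant end of the path and given in electronic energy with zero-point energy, in the gas phase, at ωB97M-V/def2-TZVP//B3LYP-D3(BJ)/def2-SVP. The calculation arrives at a barrier of 41.9 kcal/mol at ωB97M-V/def2-TZVP//B3LYP-D3(BJ)/def2-SVP in the gas phase, in electronic energy with zero-point energy, above the minimum at the reactant end of the path. The step ends with a reaction energy of -13.0 kcal/mol at ωB97M-V/def2-TZVP//B3LYP-D3(BJ)/def2-SVP in the gas phase, in electronic energy with zero-point energy, between the minima at the two ends of the path.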